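Begin with the groups next to the metal, in this step: `[CoH:5]<-1(<-[CH2:3]=[CH:6]1[C@](O)(C/C=C/C(O)(C)C)C)(<-[P:1](c1ccccc1)(c1ccccc1)c1ccccc1)(<-[C-:2]#[O+])<-[C-]#[O+]>>[Co:5](<-[C-:2]#[O+])(<-[C-]#[O+])(<-[P:1](c1ccccc1)(c1ccccc1)c1ccccc1)[CH2:3][CH2:6][C@@](C/C=C/C(C)(O)C)(O)C`

The ligands on Co5 at the start include triphenylphosphine and two carbon monoxide ligands. H5 and the alkene C3-C6 complete the set on Co5, with C3 as the terminal methylene carbon and C2 as the carbon of a carbon monoxide ligand. C6 carries a tertiary carbinol group, which also holds a methyl group and a chain capped by a tertiary alcohol. The step is a hydride shift from cobalt to the inner carbon of a bound alkene. C6-H5 forms, and Co5-H5 and Co5-C6 pass into an agostic contact. The alkene starts lined up with the bond from Co5 to H5. At the start P1 stands opposite H5 on Co5, and at the end it still stands opposite H5. At the end H5 and C6 are held by Co5 in an agostic contact that is not drawn. Behind both energies and geometries stands the neural network potential OrbMol v2; OrbMol v2 imitates ωB97M-V/def2-TZVPD, and a small network trained at that level on like steps corrected geometries and energies alike. The complex was computed as a singlet at all three points.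

The forecaster was given the structures, the type of step, the method and a remark on the start, but no number. The forecaster judged that little reorganisation was needed beyond H5 swinging toward C6. It reasoned that the strong donor P1 weakened the bond from Co5 to H5, leaving the hydride mobile, while the carbon monoxide ligands drew density from the metal and made the bound alkene more receptive. It expected a small barrier, as hydrides of first-row metals tend to migrate easily, and it judged that the carbinol group beside C6 would hinder the approach only slightly, as H5 is tiny and the group lies away from the metal as C6 detaches. It reasoned that the product metal would be unsaturated, yet it counted a new carbon-hydrogen bond and a strong bond from Co5 to C3 in the step's favour. It also expected relief from losing the crowded side-on contact at C6, and it allowed that a beta-hydrogen agostic contact or a nearby oxygen might partly fill the vacant site, which made the step moderately downhill. It placed the saddle point fairly early, with C6-H5 well short of full bonding and Co5-H5 only modestly stretched, though it held that a three-centre transfer still required real contact.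

Gas-phase electronic energy is meant, counted from the starting minimum. The calculation gave a barrier of 2.5 kcal/mol. The barrier comes from one starting conformer. The profile also gives 3.8 kcal/mol for the reverse step. The end lies 1.3 kcal/mol below the start. The verdicts on energy follow: the guess for the barrier, 9.0 kcal/mol, turned out 6.5 kcal/mol too high, and the guess for end minus start, -6.0 kcal/mol, was 4.7 kcal/mol too low.

The moving hydrogen comes next. C6-H5 is 1.64 Å at the saddle point and 1.22 Å in the product form. In the reactant form Co5-H5 is 1.47 Å, at the saddle point 1.49 Å, in the product form 1.64 Å. Co5-C6 stands at 2.13 Å in the transition structure, against 2.20 Å in the reactant form and 2.16 Å in the product form. The verdicts on the saddle point are these: the forecast of 1.70 Å for C6-H5 at the saddle point was 0.06 Å too long, and the guess of 1.55 Å for Co5-H5 in the transition state turned out 0.06 Å too long.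

The framework around the hydrogen completes the geometry. In the reactant form C6-C3 is 1.36 Å, at the saddle point 1.40 Å, in the product form 1.47 Å. Co5-C3 is 2.06 Å in the transition structure and 1.96 Å in the product form. At the transition state Co5-P1 reads 2.16 Å; it is 2.19 Å in the reactant form and 2.13 Å in the product form. Co5-C2 measures 1.78 Å in the transition state, against 1.76 Å in the reactant form and 1.81 Å in the product form.

Last come the limits of this answer. One barrier of the step, forward or back, lies near the method's error. The electronic energies include no zero-point energy, while a hydrogen moves in this step. One arrangement of the ligands was computed, and no other reactive group of the molecule was tried.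

Which carbon ends on cobalt was set by the drawing and not found by the calculation.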